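Here is a step I met, `C/[CH:6]=[NH+:8]\[C-:1](C)O.O[CH2:7]O>>C[CH2:6][NH:8][C:1](C)(O)[CH:7](O)O`: what happens at C1-C7, C6-H7 and C7-H7, how high is its barrier in two kinds of calculation, and what do I allow for on a next step like it?

A carbon-carbon bond forms, a carbon-hydrogen bond forms, a carbon-hydrogen bond breaks and a carbon-nitrogen double bond becomes a single bond: this pattern the step shares with the other members of its class, steps that start from two molecules, all from a public data set, all recomputed alike. For the class it counts which bonds change and which of them share an atom, nothing else in the molecules; no member has more than 10 non-hydrogen atoms.

Let us go through the drawing patiently. The molecule with the nitrogen is neutral overall and carries two formal charges. Its chain runs from a methyl group through C6 and N8 to C1. C6 bears one hydrogen and is joined to N8 by a double bond. N8 bears one hydrogen and the positive charge. C1 bears the negative charge, a methyl group and a hydroxyl group. The partner is methanediol: C7 bears two hydroxyl groups and two hydrogens, and H7 is one of those two hydrogens.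

Two bonds form and one breaks. C1-C7 forms and joins the two molecules. C7-H7 breaks, and C6-H7 forms on the carbon at the far side of N8 from C1. The product is one uncharged open chain with C1-C7 and C6-H7 as its new bonds. C1 now bears a methyl group, a hydroxyl group, N8 and C7. C7 bears two hydroxyl groups and one hydrogen. C6 bears a methyl group and two hydrogens, and a single bond joins it to N8, which bears one hydrogen.

Counted from the separated molecules: electronic energies, gas phase, geometries from B3LYP-D3(BJ)/def2-SVP throughout. At M06-2X/def2-TZVP this step's barrier is 21.4 kcal/mol, at ωB97M-V/def2-TZVP 19.2 kcal/mol: a move by -2.2 kcal/mol. The class's own record, 78 steps computed alike: a median move of -1.2 kcal/mol, eight of ten from -1.8 kcal/mol to -0.5 kcal/mol: this step lies under the lower end of that span. For a next step computed alike expect the barrier at ωB97M-V/def2-TZVP within 0.7 kcal/mol of its barrier at M06-2X/def2-TZVP plus the class's median: the sum lay that near in eight of ten or more of the steps counted. Taken as it is, this step's barrier at M06-2X/def2-TZVP misses the one at ωB97M-V/def2-TZVP by 2.2 kcal/mol; the class's median added gives a sum of 20.2 kcal/mol, 1.0 kcal/mol away: outside the allowance. The 78 steps counted include this step.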